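As drawn in `N#Cc1cccc([C@H:3]2[CH:8]=[C:9](C(F)(F)F)[O:2]2)c1>>N#Cc1cccc(/[CH:3]=[CH:8]/[C:9](C(F)(F)F)=[O:2])c1`, C3 carries one hydrogen and a phenyl ring with a cyano group meta to the point of attachment, and it is the stereocentre of the reactant. C8, next to it, bears one hydrogen. C9 bears the trifluoromethyl group and is joined to C8 by the double bond and to O2 by a single bond. O2 has no substituent of its own, just its two ring bonds, to C9 and to C3. The reactant is a four-membered ring of one oxygen and three carbons, an unsaturated cyclic ether with the aryl group on its saturated carbon. In this step O2-C3 breaks and the ring opens. Along the chain that is left, C9-C8 drops to a single bond, C8-C3 rises to a double bond, and O2-C9 rises to a double bond. The product is an open chain in which C9 is now a ketone carbon and C3 and C8 are the two ends of a new carbon-carbon double bond, drawn trans, with the aryl ring on C3 opposite C9 on C8.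

A card (a summary in numbers, counted over reactions of one class) of this reaction's class rests on 54 reactions that we have computed ourselves; each is, as drawn, a four-electron ring opening of a 2H-oxete; all of them start from a 2H-oxete with a group at position 2, the saturated carbon, a 3-methyl or 4-methyl-2H-oxete with a group at position 2, a 2-methyl-2H-oxete with a group at position 3 or 4, or a 2H-oxete with a trifluoromethyl group at position 4 and a group at position 2; the card takes, of each reaction, the path that forms the new stereogenic double bond in the (E) form. All energies here are electronic, at ωB97M-V/def2-TZVP//B3LYP-D3(BJ)/def2-SVP in the gas phase, and a barrier is measured from the minimum at the reactant end of the path. On the card the middle eight tenths of the barriers run from 15.2 kcal/mol to 27.5 kcal/mol, around a median of 21.2 kcal/mol. Tried on its own members, each left out in turn, the median of the others misses the calculated barrier by 3.9 kcal/mol on the mean; 31% of these estimates lie within two kcal/mol. Estimated from the other members alone, this reaction's barrier is 21.3 kcal/mol. This reaction's own calculation finds a barrier of 21.1 kcal/mol. Held against the range that eight in ten of the card's barriers fill, this barrier lies inside it. The estimate stands 0.2 kcal/mol too high, which is smaller than the 3.9 kcal/mol that the card errs by on the mean. At the saddle point, the card has O2-C3 between 1.96 Å and 2.01 Å in eight of ten reactions and estimates 1.98 Å; calculated: 1.99 Å.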